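Read `C[C:2]#[N+:7][N-:9]c1ccccc1.c1csc([C:1]#[CH:3])c1>>C[c:2]1[n:7][n:9](-c2ccccc2)[c:1](-c2cccs2)[cH:3]1` from the left. In the left-hand reactant a methyl group sits on C2 and a phenyl ring sits on N9, and N7 stands between those two atoms. As drawn, C2 is joined to N7 by a triple bond, N7 bears a formal positive charge and N9 bears a formal negative charge. In the other reactant a thiophene ring sits on C1, bound through the ring carbon next to sulfur, and C3, at the far end of the triple bond, carries one hydrogen.

As drawn, from left to right, this step is a 1,3-dipolar cycloaddition of a nitrile imine to an alkyne.

On the right stands a five-membered ring with two neighbouring nitrogen atoms, and it carries a methyl group, a phenyl ring and a thiophene ring. Two bonds form. C2-C3 joins the carbon with the methyl group to the alkyne carbon with the hydrogen, and N9-C1 joins the nitrogen with the phenyl ring to the alkyne carbon with the thiophene ring. Around the new ring the atoms run C2, N7, N9, C1, C3 and back to C2, so the phenyl ring and the thiophene ring sit on neighbouring ring atoms.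

Two conventions hold from here on. Energies are given in electronic energy at B3LYP-D3(BJ)/def2-SVP in the gas phase, unless something else is named, and a barrier is counted from the complex of the two partners. By bond order is meant the Wiberg bond order in the IAO basis.

Where does the transition state lie on the stretch in which C2-C3 and N9-C1 change? The transition state lies at 12% of the stretch of the path in which the bonds change. Look there at C2 and C3 on the one side, and at N9 and C1 on the other. At 12% of the stretch of the path in which the bonds change the electronic energy at B3LYP-D3(BJ)/def2-SVP in the gas phase is 7.4 kcal/mol above the complex of the two partners, with C2-C3 at 2.29 Å (bond order 0.22), N9-C1 at 2.75 Å (0.09).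

How far have the two forming bonds come in bond order at the transition state? The two forming bonds have made 12% of their change in bond order at the transition state, on average: by that measure (under 40% early, over 60% late) it is early; where it lies on the way, in per cent of the stretch, is another measure.

How high is that transition state? In the calculation, the climb to it comes out as a 7.4 kcal/mol barrier in electronic energy above the complex of the two partners at B3LYP-D3(BJ)/def2-SVP in the gas phase. Beside it stands a 10.6 kcal/mol barrier in electronic energy above the complex of the two partners at ωB97M-V/def2-TZVP//B3LYP-D3(BJ)/def2-SVP in the gas phase.

Do C2-C3 and N9-C1 change together, or one after the other? Along the path C2-C3 changes before N9-C1. C2-C3 reaches half of its change at 32% of the stretch of the path in which the bonds change, and N9-C1 reaches half of its change at 68% of that stretch. The path has a single stage.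

The atoms to watch now are N9 and C1, the nitrogen with the phenyl ring and the alkyne carbon with the thiophene ring. At 73% of the stretch of the path in which the bonds change the electronic energy at B3LYP-D3(BJ)/def2-SVP in the gas phase is 46.5 kcal/mol below the complex of the two partners, with C2-C3 at 1.48 Å (bond order 1.11), N9-C1 at 1.92 Å (0.71).

At 73% of that stretch the path is not yet at its end: the energy there lies 50.9 kcal/mol above the minimum at the product end of the path. The calculation gives a -97.4 kcal/mol reaction energy in electronic energy between the minima at the two ends of the path at B3LYP-D3(BJ)/def2-SVP in the gas phase.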